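I start with what is drawn. In `[BH3-:3][NH3+:1]` boron B3 carries three hydrogens, H3 among them, and nitrogen N1 carries three, H1 among them. The drawn formal charges are minus on B3 and plus on N1. In `CC(C)/[CH:9]=[N:8]/C` the double bond joins C9 and N8. C9 carries one hydrogen and an isopropyl group. N8 carries a methyl group.

Now I read the two sides of the step. H3 ends on C9 and H1 ends on N8, the two ends of that double bond. H3-C9 is a new bond, and B3-H3 is lost. H1-N8 is a new bond, and H1-N1 breaks. C9-N8 drops to a single bond. That makes two bonds formed and two broken in the same step. The product side holds `BN` and `CNCC(C)C`.

I fix the footing next. The saddle point and the minima on both sides were optimised at B3LYP-D3(BJ)/def2-SVP. Every other level is a single point on those geometries. So I have three questions. How high is the barrier at each level? What reaction energy does each level give? How far does each single point stand from the geometry's own level?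

Energies are given in electronic energy at B3LYP-D3(BJ)/def2-SVP in the gas phase, unless something else is named, and a barrier is counted from the separated molecules. The calculation starts me off with a 4.7 kcal/mol barrier in electronic energy above the separated molecules at B3LYP-D3(BJ)/def2-SVP in the gas phase. I take the single points one functional at a time, and inside a functional one basis set at a time. I begin with a 13.7 kcal/mol barrier in electronic energy above the separated molecules at B3LYP/6-31G(d)//B3LYP-D3(BJ)/def2-SVP in the gas phase. Next comes an 8.5 kcal/mol barrier in electronic energy above the separated molecules at M06-2X/6-31G(d)//B3LYP-D3(BJ)/def2-SVP in the gas phase. The third single point has a 6.4 kcal/mol barrier in electronic energy above the separated molecules at ωB97X-D/def2-SVP//B3LYP-D3(BJ)/def2-SVP in the gas phase. The fourth has a 9.2 kcal/mol barrier in electronic energy above the separated molecules at ωB97X-D/6-311+G(d,p)//B3LYP-D3(BJ)/def2-SVP in the gas phase.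

Now the other end of the step, with the two products set against the two reactants. I write down a reaction energy in electronic energy between the separate, relaxed molecules of the two sides at B3LYP-D3(BJ)/def2-SVP in the gas phase that comes to -26.9 kcal/mol. The single points come in the same sequence. I note a reaction energy in electronic energy between the separate, relaxed molecules of the two sides at B3LYP/6-31G(d)//B3LYP-D3(BJ)/def2-SVP in the gas phase that comes to -24.6 kcal/mol. Then I note a reaction energy in electronic energy between the separate, relaxed molecules of the two sides at M06-2X/6-31G(d)//B3LYP-D3(BJ)/def2-SVP in the gas phase that comes to -26.8 kcal/mol. Beside it goes a reaction energy in electronic energy between the separate, relaxed molecules of the two sides at ωB97X-D/def2-SVP//B3LYP-D3(BJ)/def2-SVP in the gas phase that comes to -29.4 kcal/mol. The sequence closes with a reaction energy in electronic energy between the separate, relaxed molecules of the two sides at ωB97X-D/6-311+G(d,p)//B3LYP-D3(BJ)/def2-SVP in the gas phase that comes to -29.1 kcal/mol.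

One question remains, and I go back to the saddle point for it. How far does each barrier stand from the one at the geometry's own level? I keep the same sequence. Set against B3LYP-D3(BJ)/def2-SVP, B3LYP/6-31G(d)//B3LYP-D3(BJ)/def2-SVP raises the barrier, counted from the separated molecules, by 9.0 kcal/mol, both in electronic energy in the gas phase. Next, set against B3LYP-D3(BJ)/def2-SVP, M06-2X/6-31G(d)//B3LYP-D3(BJ)/def2-SVP raises the barrier, counted from the separated molecules, by 3.8 kcal/mol, both in electronic energy in the gas phase. Third, set against B3LYP-D3(BJ)/def2-SVP, ωB97X-D/def2-SVP//B3LYP-D3(BJ)/def2-SVP raises the barrier, counted from the separated molecules, by 1.7 kcal/mol, both in electronic energy in the gas phase. Fourth, set against B3LYP-D3(BJ)/def2-SVP, ωB97X-D/6-311+G(d,p)//B3LYP-D3(BJ)/def2-SVP raises the barrier, counted from the separated molecules, by 4.5 kcal/mol, both in electronic energy in the gas phase.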